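`Fc1ccccc1[C:5]#[N+:9][S-:6].C[C:8]#[C:1]Br>>C[c:8]1[s:6][n:9][c:5](-c2ccccc2F)[c:1]1Br`

`COc1cccc([C:5]#[N+:9][S-:6])c1.C[C:8]#[C:1]Br>>COc1cccc(-[c:5]2[n:9][s:6][c:8](C)[c:1]2Br)c1`

The pair shown is made of two reactions of a single class: each time, from left to right as drawn, a 1,3-dipolar cycloaddition of a nitrile sulfide to an alkyne.

One change separates the pair: the aryl group on the nitrile carbon C5, a 2-fluorophenyl group in the 2-fluorophenyl member and a 3-methoxyphenyl group in the 3-methoxyphenyl member. Left-hand side, each member: the nitrile sulfide, with C5 triple-bonded to N9 and N9 bonded to S6, a formal plus on N9 and a formal minus on S6; beside it the alkyne, C8 triple-bonded to C1, with methyl on C8 and bromine on C1. Right-hand side, each member: one molecule, a five-membered ring with no formal charges. Walking round the ring: S6, N9, C5, C1, C8, back to S6. New on the right, for both members: C5-C1 and S6-C8, the two bonds that join the partners. No link between two atoms is gone, but C5-N9 and C1-C8, drawn triple on the left, stand as ring bonds on the right. The changed group sits directly on C5, an atom whose bonds change, on both sides of each reaction: on the nitrile carbon at the left, on the ring carbon between N9 and C1 at the right. The varied substituent is further off, out on the aryl ring: fluorine on the ring carbon next to the one bonded to C5, methoxy one ring carbon beyond that position.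

The same structures, those optimised at B3LYP-D3(BJ)/def2-SVP, are used at both levels; what is compared throughout is the electronic reaction energy in the gas phase; a reaction energy is, for both members, the difference between the separate, relaxed molecules of the two sides, left-hand side subtracted from right-hand side; two reaction energies within 1.0 kcal/mol of each other are too close to call; otherwise the more negative one is named as the lower.

At B3LYP-D3(BJ)/def2-SVP the reaction energy of the 2-fluorophenyl member is -81.2 kcal/mol and that of the 3-methoxyphenyl member -81.1 kcal/mol; neither is named as the lower, since 0.1 kcal/mol is too close to call.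

Taken at ωB97M-V/def2-TZVP, the reaction energy is -89.9 kcal/mol in the 2-fluorophenyl member's case and -88.6 kcal/mol in the 3-methoxyphenyl member's, so that the 2-fluorophenyl member lies 1.3 kcal/mol lower.

Subtracting the 2-fluorophenyl member's reaction energy from the 3-methoxyphenyl member's gives the energy of a formal exchange: the 3-methoxyphenyl member's reaction forwards, the 2-fluorophenyl member's backwards.

From B3LYP-D3(BJ)/def2-SVP to ωB97M-V/def2-TZVP, -8.7 kcal/mol is the shift of the 2-fluorophenyl member's reaction energy and -7.5 kcal/mol that of the 3-methoxyphenyl member's; the difference was +0.1 kcal/mol and becomes +1.3 kcal/mol: a change of 1.2 kcal/mol.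

From 281 reactions of this class 363 pairs were formed and counted: the median sizes are 6.6 kcal/mol for the shift of a reaction energy and 0.5 kcal/mol for the change of a difference; in eight pairs out of ten the change stays at 1.1 kcal/mol or less; a lower member is named at B3LYP-D3(BJ)/def2-SVP in 186 pairs; at ωB97M-V/def2-TZVP that member stays lower in 164, gives way in 6, and the call is too close in 16; the pairs counted for the class include this pair.

For one more pair from the class, estimate the difference at ωB97M-V/def2-TZVP by the one at B3LYP-D3(BJ)/def2-SVP; eight times out of ten the two lie within 1.1 kcal/mol; the ranking is kept in 164 of 186 ranked pairs; for a single reaction energy the median shift is 6.6 kcal/mol: at least twice a difference's 0.5 kcal/mol; agreement between the two settings is counted; the accuracy of either level is a separate matter.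

Carried over unchanged, this pair's difference would be off by 1.2 kcal/mol, outside the 1.1 kcal/mol allowed; at B3LYP-D3(BJ)/def2-SVP no lower member can be named, while at ωB97M-V/def2-TZVP the 2-fluorophenyl member lies lower.

How often such an estimate holds was counted on some computed cases of the class; for further cases it may hold less often.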